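We have the board to ourselves, so let us start with what the forecaster could see: the structures, the bonds that change, the level, the medium and the question asked. It could see no number from the calculation. We write the reaction up as `Cl/[CH:2]=[CH:5]/[CH:6]=[CH2:1].FC[CH:7]=[O:3]>>FC[C@@H:7]1[CH2:1][CH:6]=[CH:5][C@H:2](Cl)[O:3]1`. As drawn, from left to right, this step is a hetero-Diels-Alder reaction of a diene with a heterodienophile. Partner A is `[CH2:1]=[CH:6]/[CH:5]=[CH:2]/Cl`, which bears C1, C2, C5 and C6, and partner B is `[O:3]=[CH:7]CF`, which bears O3 and C7.

Reading the drawing, C1-C7 and C2-O3 are the two bonds that form. The product is a six-membered ring of O3, C2, C5, C6, C1 and C7, with the chlorine on C2 and the fluoromethyl group on C7. C6-C5 rises to a double bond, while C1-C6, C5-C2 and C7-O3 each drop to a single bond.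

The forecaster reasoned that the chlorine lone pair would feed density through the diene into C1. It reasoned that the fluoromethyl group would make C7 the electrophilic end. The forecaster thought the oxygen a poorer nucleophile toward C2. It expected C1-C7 to be clearly ahead of C2-O3 at the transition state, and it expected the oxygen end to trail at a wider distance. The forecaster judged the transition state to be central, since the carbon-carbon bond should be on its way and the ring should still be open. The forecaster expected a slow step for a simple aldehyde and a lightly activated diene. It reasoned that bringing two molecules together would add an entropic penalty. It reasoned that the fluoromethyl group and the chlorine would help somewhat.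

Now we turn to the saddle point in the calculation, and we take the carbon end to begin with. The optimised structure has a C1-C7 distance of 1.96 Å at the transition state. The forecast of 2.10 Å for C1-C7 was 0.14 Å too long, which counts as a hit. At the oxygen end we read a C2-O3 distance of 2.12 Å. The forecast of 2.48 Å for C2-O3 was 0.36 Å too long. For scale, the product carries a C1-C7 distance of 1.53 Å at the product end of the path and a C2-O3 distance of 1.37 Å.

How far have the bonds come? Before we count, by bond order is meant the Wiberg bond order in the IAO basis, by charge the IAO charge, at B3LYP-D3(BJ)/def2-SVP. The saddle point carries a C1-C7 bond order of 0.50 at the transition state and a C2-O3 bond order of 0.30. Along the old diene we read a C6-C5 bond order of 1.42, a C1-C6 bond order of 1.38 and a C5-C2 bond order of 1.46. The carbonyl of partner B stands at a C7-O3 bond order of 1.43. C1-C7 has made 50% of its change in bond order, and C2-O3 has made 28% of its change in bond order. The two forming bonds have made 39% of their change in bond order on average. The blind forecast that the transition state would be central does not hold: this is an early transition state.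

On the frontier orbitals of our two partners, the gap from the HOMO of partner B to the LUMO of partner A at B3LYP-D3(BJ)/def2-SVP, 6.3 eV, is larger than the gap from the HOMO of partner A to the LUMO of partner B at B3LYP-D3(BJ)/def2-SVP, 5.1 eV.

We come to the energies now. From here on, the setting, unless another is named: free energy (harmonic, 1 atm), ωB97M-V/def2-TZVP//B3LYP-D3(BJ)/def2-SVP, the gas phase, with a barrier measured from the separated molecules. As for the price of bending the partners into this geometry, the electronic distortion energy of partner B at B3LYP-D3(BJ)/def2-SVP in the gas phase, 15.1 kcal/mol, is smaller than that of partner A, 24.0 kcal/mol. Next on the board comes an electronic interaction energy of -23.5 kcal/mol between the two distorted partners at the transition state at B3LYP-D3(BJ)/def2-SVP in the gas phase. For the whole step we write down a -12.7 kcal/mol reaction energy at ωB97M-V/def2-TZVP//B3LYP-D3(BJ)/def2-SVP in the gas phase, in free energy (harmonic, 1 atm), between the separate, relaxed molecules of the two sides. The electronic profile has a 15.7 kcal/mol barrier at B3LYP-D3(BJ)/def2-SVP in the gas phase, in electronic energy, above the separated molecules. In free energy, the climb comes out as a 37.2 kcal/mol barrier at ωB97M-V/def2-TZVP//B3LYP-D3(BJ)/def2-SVP in the gas phase, in free energy (harmonic, 1 atm), above the separated molecules. The blind forecast of 33.0 kcal/mol for the barrier in free energy (harmonic, 1 atm) above the separated molecules at ωB97M-V/def2-TZVP//B3LYP-D3(BJ)/def2-SVP in the gas phase was 4.2 kcal/mol too low.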